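How high is the barrier for this step, `c1c(C)[nH]c(C(O[C@H]2[C@@H](O)[C@H](Oc3ccc4c(c3)oc(cc4CC(=O)O)=O)O[C@H]([C@@H:3]2OC)C)=O)c1.c1cc2C([N:4](C(=O)c2cc1)[O:6])=O>>O[C@@H]1[C@H](OC(=O)c2[nH]c(cc2)C)[C:3](OC)[C@@H](O[C@H]1Oc1ccc2c(oc(=O)cc2CC(=O)O)c1)C.c1ccc2c(c1)C([N:4]([OH:6])C2=O)=O`, and what do the bonds look like at the saddle point?

The forecaster's opening thought was that the lone pairs on the methoxy oxygen should stabilise the carbon radical developing at C3, which should weaken C3-H3. The forecaster saw the drawings, the changing bonds, the method and what was asked, and no number. Look at the drawing with me: C3 is a ring carbon of the sugar and carries the methoxy group and H3, while O6 sits on N4 in the phthalimide oxyl. C3-H3 breaks and H3-O6 forms.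

The forecaster reasoned that the electrophilic oxyl should gain polar assistance from the methoxy oxygen. Two things should work against this. The forecaster argued that the acyloxy group of the pyrrole ester on one neighbouring carbon would reduce the hydridic character of H3. It reasoned that the ring oxygen on the other neighbouring carbon would do the same. It expected C3 to flatten somewhat within the pyranose ring.

The forecaster pictured a transition state a little past the centre, on the product side. The forecaster expected C3-H3 to be stretched and H3-O6 to be slightly shorter than C3-H3.

For the barrier, the forecaster assumed that contacts between the imide carbonyls and the free hydroxyl, acid or pyrrole groups might bind the partners in the gas phase. It reasoned that some of this binding could be lost at the reactive geometry. It judged that this loss and the deactivation of C3 would raise the barrier slightly.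

This is a hydrogen atom transfer to the phthalimide N-oxyl radical.

Now the calculation, one bond at a time. Take the bond that breaks. The optimised structures have C3-H3 measuring 1.10 Å at the reactant end and C3-H3 at 1.34 Å in the transition state. The forecast of 1.31 Å for C3-H3 was 0.03 Å too short.

Next comes the bond that forms. Here the computed structures show H3-O6 at 0.98 Å at the path's end and H3-O6 at 1.25 Å at the saddle. The guess of 1.20 Å for H3-O6 ended up 0.05 Å too short.

One more bond belongs to this picture. That is N4-O6, with an N4-O6 separation of 1.25 Å at the start of the path, N4-O6 at 1.33 Å in the transition structure and N4-O6 at 1.36 Å at the end of the path.

That leaves the height of the step. Numbers mean gas-phase electronic energy, measured from the complex of the two partners. The energies and structures were produced by a neural network potential, OrbMol v2. The potential aims to copy ωB97M-V/def2-TZVPD. A small network trained on related steps at the potential's target DFT level corrected the electronic energies. For this step the calculation arrives at a barrier of 26.8 kcal/mol. The blind guess of 14.0 kcal/mol for the barrier was 12.8 kcal/mol too low. One conformer and arrangement of the partners was followed, and a lower one is not ruled out. The electronic energies include no zero-point energy, while a hydrogen moves in this step. A hydrogen bond that is not drawn joins H3 to a bridging oxygen (one bond from C3) at the transition state and at the end. Not drawn is a hydrogen bond at the transition state and at the end, from a hydrogen on nitrogen that stays on its atom to a carbonyl oxygen (two bonds from N4).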